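In the nitrone `C/[N+:4]([O-:8])=[CH:7]/c1cccc(Cl)c1`, the carbon C7 carries a hydrogen and a chlorophenyl ring, N4 carries a methyl group, and O8 bears the formal negative charge. In the alkyne `C[C:1]#[C:5]C(F)(F)F`, C1 carries a methyl group and C5 carries the trifluoromethyl group. The reaction as drawn is `C/[N+:4]([O-:8])=[CH:7]/c1cccc(Cl)c1.C[C:1]#[C:5]C(F)(F)F>>C[N:4]1[O:8][C:5](C(F)(F)F)=[C:1](C)[C@H:7]1c1cccc(Cl)c1`.

The step drawn here, read from left to right, is a 1,3-dipolar cycloaddition of a nitrone to an alkyne. The new bonds are C7-C1 and O8-C5, C7-N4 drops to a single bond, and C1-C5 drops to a double bond. The drawn product holds a five-membered ring.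

The forecaster reasoned that an alkyne should be a less reactive partner than an alkene, since the forming ring would keep one double bond and the two alkyne carbons would have to bend. The trifluoromethyl group was expected to help by lowering the empty orbital of the alkyne, but a single such group should still leave an electronic barrier to climb. For the energy of the whole step, the forecaster reasoned that two new single bonds would replace two pi bonds. The loss of conjugation and the weak nitrogen-oxygen bond in the product should cost something, so the forecaster expected a downhill step of moderate size.

Here the level is ωB97M-V/def2-TZVP//B3LYP-D3(BJ)/def2-SVP in the gas phase, energies are told in electronic energy and a barrier is measured from the separated molecules, save where something else is named. For the saddle point, the calculation finds a barrier that comes to 13.1 kcal/mol above the separated molecules, in electronic energy at ωB97M-V/def2-TZVP//B3LYP-D3(BJ)/def2-SVP in the gas phase. On the height of this climb, the blind forecast of 18.0 kcal/mol for the barrier in electronic energy above the separated molecules at ωB97M-V/def2-TZVP//B3LYP-D3(BJ)/def2-SVP in the gas phase proved 4.9 kcal/mol too high.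

The vibrations enter next, and the zero-point correction gives a barrier that comes to 14.1 kcal/mol above the separated molecules, in electronic energy with zero-point energy at ωB97M-V/def2-TZVP//B3LYP-D3(BJ)/def2-SVP in the gas phase. At B3LYP-D3(BJ)/def2-SVP in the gas phase, electronic energy with zero-point energy in place of electronic energy moves the barrier, counted from the separated molecules, by 1.0 kcal/mol: the two values count as about the same. Enthalpy then gives a barrier that comes to 13.6 kcal/mol above the separated molecules, in enthalpy at ωB97M-V/def2-TZVP//B3LYP-D3(BJ)/def2-SVP in the gas phase.

The free energy of activation is the free-energy difference between the saddle point and the starting molecules, the quantity that enters the rate constant of transition-state theory.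

The harmonic treatment gives a barrier that comes to 27.7 kcal/mol above the separated molecules, in free energy (harmonic, 1 atm) at ωB97M-V/def2-TZVP//B3LYP-D3(BJ)/def2-SVP in the gas phase. At B3LYP-D3(BJ)/def2-SVP in the gas phase, free energy (harmonic, 1 atm) in place of electronic energy raises the barrier, counted from the separated molecules, by 14.6 kcal/mol. The treatment of the low modes leads to a barrier that comes to 28.3 kcal/mol above the separated molecules, in free energy (low modes after Grimme, 1 atm) at ωB97M-V/def2-TZVP//B3LYP-D3(BJ)/def2-SVP in the gas phase. The standard state comes last: the harmonic treatment gives a barrier that comes to 25.8 kcal/mol above the separated molecules, in free energy (harmonic, 1 M) at ωB97M-V/def2-TZVP//B3LYP-D3(BJ)/def2-SVP in the gas phase, and the low-mode treatment gives a barrier that comes to 26.4 kcal/mol above the separated molecules, in free energy (low modes after Grimme, 1 M) at ωB97M-V/def2-TZVP//B3LYP-D3(BJ)/def2-SVP in the gas phase.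

The path ends at the product. The step has a reaction energy of -40.7 kcal/mol between the minima at the two ends of the path, in electronic energy at ωB97M-V/def2-TZVP//B3LYP-D3(BJ)/def2-SVP in the gas phase. The geometry method gives a reaction energy of -34.4 kcal/mol between the minima at the two ends of the path, in electronic energy at B3LYP-D3(BJ)/def2-SVP in the gas phase. The overall reaction has a reaction energy of -46.6 kcal/mol between the separate, relaxed molecules of the two sides, in electronic energy at ωB97M-V/def2-TZVP//B3LYP-D3(BJ)/def2-SVP in the gas phase. The blind forecast of -31.0 kcal/mol for the reaction energy in electronic energy between the separate, relaxed molecules of the two sides at ωB97M-V/def2-TZVP//B3LYP-D3(BJ)/def2-SVP in the gas phase proved 15.6 kcal/mol too high.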